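What happens to the atoms when this diazo compound meets this alkene?

Start with the groups at the reacting atoms in `[CH2:2]=[N+:8]=[N-:6].CC[C:1](C)=[CH2:4]>>CC[C@@:1]1(C)[CH2:2][N:8]=[N:6][CH2:4]1`: the alkene carbon C1 bears a methyl group and an ethyl group, its partner C4 is a methylene end, and C2 is the methylene carbon of the diazo compound. As drawn, from left to right, this step is a 1,3-dipolar cycloaddition of a diazo compound to an alkene.

On the left stand two molecules. In the diazo compound `[CH2:2]=[N+:8]=[N-:6]`, C2 is joined to the central nitrogen N8, which has a formal positive charge, and the terminal nitrogen N6 has a formal negative charge. The alkene `[CH2:4]=[C:1](C)CC` has its double bond between C1 and C4. On the right stands one neutral molecule, `CC[C:1]1(C)[CH2:2][N:8]=[N:6][CH2:4]1`, with a ring of five atoms: C1, C2, N8, N6 and C4. Two bonds form, C2-C1 and N6-C4. C2-N8 drops to a single bond, and C1-C4 drops to a single bond. C1 ends with four carbon neighbours: the methyl group, the ethyl group, C2 and C4.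

Electronic energies in the gas phase are used throughout; a reaction energy is the difference between the separate, relaxed molecules of the two sides; both levels are run on one set of geometries, from B3LYP-D3(BJ)/def2-SVP. For this step the calculation gives a reaction energy of -31.0 kcal/mol at B3LYP-D3(BJ)/def2-SVP and of -27.0 kcal/mol at B3LYP-D3(BJ)/def2-TZVP; the shift is +4.0 kcal/mol. Among the 719 steps counted for this class, the same change of level shifts the reaction energy by +4.7 kcal/mol in the median, by +3.8 kcal/mol to +6.3 kcal/mol in eight of ten; this step is among those counted and lies inside that span. As to a further step of the class, add 4.7 kcal/mol to its reaction energy at B3LYP-D3(BJ)/def2-SVP to estimate the one at B3LYP-D3(BJ)/def2-TZVP, with a margin of 1.6 kcal/mol, that span's farthest reach from its median; that margin is on the change of level alone. Applied to this step, the rule turns -31.0 kcal/mol into -26.3 kcal/mol (plus 4.7 kcal/mol), where B3LYP-D3(BJ)/def2-TZVP gives -27.0 kcal/mol, 0.7 kcal/mol away, inside the margin. B3LYP-D3(BJ)/def2-TZVP puts this step's reaction energy too high: on the same geometries ωB97M-V/def2-TZVP gives -36.7 kcal/mol.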